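`CS[C:4](=[S:9])[O:5][C@H:7](C=O)[CH2:6]C(F)(F)F>>CS[C:4]([SH:9])=[O:5].O=C/[CH:7]=[CH:6]\C(F)(F)F`

`CC[CH2:6][C@@H:7](C=O)[O:5][C:4](SC)=[S:9]>>CC/[CH:6]=[CH:7]\C=O.CS[C:4](=[O:5])[SH:9]`

The pair shown is made of two reactions of a single class: each time, from left to right as drawn, a Chugaev elimination.

The single change between the two structures lies on C6: the trifluoromethyl member carries a trifluoromethyl group there, the ethyl member an ethyl group. The left-hand side of each reaction holds one molecule. In it, C7 bears a formyl group and is joined to C6, which holds H6. O5 links C7 to C4, and C4 bears a methylthio group and a double bond to S9. The right-hand side of each reaction holds two molecules. One is an unsaturated aldehyde containing C6 and C7. The other contains C4 with its methylthio group, O5 and S9. For both members, the right-hand side has the new bond H6-S9, and the bonds H6-C6 and C7-O5 are lost. C6-C7 rises to a double bond, O5-C4 rises to a double bond, and C4-S9 drops to a single bond. The changed group sits on C6, an atom whose bonds change, on each side of the reaction. On the left-hand side, it is two bonds from both C7 and H6. On the right-hand side, it stands on one end of the double bond of the aldehyde.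

The structures of reactants and products were optimised once, at B3LYP-D3(BJ)/def2-SVP, and both levels use them; for both members the reaction energy is taken between the separate, relaxed molecules of the two sides, right-hand side less left-hand side; the four reaction energies are electronic energies, computed for the gas phase; a difference of 1.0 kcal/mol or less is too close to call; above that, the lower reaction energy is the more negative or less positive one.

At B3LYP/def2-SVP the trifluoromethyl member shows a reaction energy of 11.5 kcal/mol, the ethyl member one of 4.3 kcal/mol: a difference of 7.2 kcal/mol, and the ethyl member lies lower.

The reaction energies at B3LYP-D3(BJ)/def2-SVP are 18.4 kcal/mol (the trifluoromethyl member) and 10.7 kcal/mol (the ethyl member): the ethyl member is lower in reaction energy by 7.7 kcal/mol.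

Run the ethyl member's reaction forwards and the trifluoromethyl member's backwards, on paper: the energy of that exchange is the ethyl member's reaction energy less the trifluoromethyl member's.

The step from B3LYP/def2-SVP to B3LYP-D3(BJ)/def2-SVP changes the reaction energy of the trifluoromethyl member by +6.9 kcal/mol and that of the ethyl member by +6.4 kcal/mol; the difference reads -7.2 kcal/mol at B3LYP/def2-SVP and -7.7 kcal/mol at B3LYP-D3(BJ)/def2-SVP and so changes by 0.5 kcal/mol.

The count for this class covers 124 pairs built from 141 reactions: by size, reaction energies shift by 7.5 kcal/mol in the median and differences change by 1.0 kcal/mol; eight in ten differences change by no more than 2.0 kcal/mol; 94 pairs can be ranked at B3LYP/def2-SVP, and at B3LYP-D3(BJ)/def2-SVP the ranking is unchanged in 78, reversed in 3 and lost, as too close, in 13; the pairs counted for the class include this pair.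

If a further pair from the class is to be judged, the difference at B3LYP-D3(BJ)/def2-SVP can be put equal to the one at B3LYP/def2-SVP, a rule that is off by 2.0 kcal/mol or less eight times out of ten; in 78 of the 94 ranked pairs the lower member stays the same; single reaction energies are shifted at least twice as much, 7.5 kcal/mol against 1.0 kcal/mol in the median; the accuracy of either level is not what these counts test.

Held against that rule, this pair's difference changes by 0.5 kcal/mol, within the rule's 2.0 kcal/mol; at B3LYP/def2-SVP as at B3LYP-D3(BJ)/def2-SVP, the lower reaction energy belongs to the ethyl member.

How often such an estimate holds was counted on some computed cases of the class; for further cases it may hold less often.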